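In `C[S:8](C)=O`, S8 carries two methyl groups and one oxygen. In `C1CC1[C:2](=[O:6])[O:1][OH:9]`, C2 carries a cyclopropyl group, a double bond to O6 and a single bond to O1. O1 is joined to O9, and O9 bears H9, which makes O1 and O9 the peroxide pair. The cyclopropyl group is a three-membered carbon ring. The right-hand side of the drawing is `C[S:8](C)(=O)=[O:9]` with `C1CC1[C:2]([OH:6])=[O:1]`.

As drawn, from left to right, this step is an oxidation of a sulfoxide to a sulfone by a peracid. The barrier is computed for the neutral sulfoxide and the neutral peracid in the gas phase, so it gives no rate, and this step alone does not show how a sulfoxide compares with its sulfide.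

Start at O9, the atom that S8 takes up: S8-O9 forms and O9-O1 breaks. O9 also parts with its hydrogen, as O9-H9 breaks and H9-O6 forms in the same step. H9 therefore lands on the oxygen that was the carbonyl oxygen of the peracid, on the other side of C2. At C2 the two carbon-oxygen bonds trade roles: C2-O6 drops to a single bond, and O1-C2 rises to a double bond. New in the products: S8 now bears a second oxygen, O9, and the carboxylic acid has its hydroxyl group at O6 and its carbonyl oxygen at O1.

The geometries come from B3LYP-D3(BJ)/def2-SVP; the barriers, electronic energies in the gas phase, count from the separated molecules. At B3LYP/def2-SVP this step's barrier is 9.4 kcal/mol, at B3LYP-D3(BJ)/def2-SVP 6.0 kcal/mol: a move by -3.4 kcal/mol. Of its class 44 steps are computed alike: for them that move has a median of -4.5 kcal/mol, and eight of ten lie between -5.2 kcal/mol and -3.3 kcal/mol: this step lies inside that span. For a next step computed alike expect the barrier at B3LYP-D3(BJ)/def2-SVP within 1.2 kcal/mol of its barrier at B3LYP/def2-SVP plus the class's median: the sum lay that near in eight of ten or more of the steps counted. This step's own two misses: 3.4 kcal/mol with nothing added, 1.1 kcal/mol with the median added (4.9 kcal/mol against 6.0 kcal/mol); the second is within the allowance. This step belongs to the 44 steps counted.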